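`[CH:3]#[N+:4][O-:1].N#CCOC(=O)[CH:6]=[CH2:2]`

Look at the ring of atoms in which the bonds change: O1, N4, C3, C2 and C6. Three of them belong to `[CH:3]#[N+:4][O-:1]`, where C3 is joined to N4 and N4 carries O1. The other two are the alkene carbons of `N#CCOC(=O)[CH:6]=[CH2:2]`; C6 bears the ester group, and C2 is the methylene end.

What has to happen on the way to `N#CCOC(=O)[C@@H:6]1[O:1][N:4]=[CH:3][CH2:2]1`? Two new bonds are needed. C3-C2 forms between the carbon end of the one molecule and the methylene end of the other. O1-C6 forms between the oxygen end and the carbon that bears the ester group. Within the alkene, C2-C6 drops to a single bond, and within the other molecule C3-N4 drops from a triple to a double bond. At the saddle point the reacting atoms form a ring of five atoms, and the ester carbonyl group there is s-cis to the reacting C2-C6 double bond.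

Now you need a convention before any energy is named: the level is B3LYP-D3(BJ)/def2-SVP in the gas phase and the energies are given in electronic energy, unless something else is named; a barrier is counted from the separated molecules. Every geometry in this case, saddle point and minima alike, was optimised there. How high is the climb at the geometry's own level? The calculation finds a 6.0 kcal/mol barrier in electronic energy above the separated molecules at B3LYP-D3(BJ)/def2-SVP in the gas phase.

What does the same step cost when you ask other levels? Take them one basis set after another. You get a 9.3 kcal/mol barrier in electronic energy above the separated molecules at M06-2X/6-31G(d)//B3LYP-D3(BJ)/def2-SVP in the gas phase. Next in line stands an 11.1 kcal/mol barrier in electronic energy above the separated molecules at M06-2X/6-311+G(d,p)//B3LYP-D3(BJ)/def2-SVP in the gas phase. The third single point yields a 12.7 kcal/mol barrier in electronic energy above the separated molecules at M06-2X/def2-TZVP//B3LYP-D3(BJ)/def2-SVP in the gas phase.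

And what of the reaction energy? At the geometry's own level you have a reaction energy of -39.3 kcal/mol in electronic energy between the separate, relaxed molecules of the two sides at B3LYP-D3(BJ)/def2-SVP in the gas phase. The single points, in the same order, give a reaction energy of -50.1 kcal/mol in electronic energy between the separate, relaxed molecules of the two sides at M06-2X/6-31G(d)//B3LYP-D3(BJ)/def2-SVP in the gas phase, then a reaction energy of -45.0 kcal/mol in electronic energy between the separate, relaxed molecules of the two sides at M06-2X/6-311+G(d,p)//B3LYP-D3(BJ)/def2-SVP in the gas phase. The remaining one is a reaction energy of -43.1 kcal/mol in electronic energy between the separate, relaxed molecules of the two sides at M06-2X/def2-TZVP//B3LYP-D3(BJ)/def2-SVP in the gas phase.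

How far does each barrier stand from the starting value? Set against B3LYP-D3(BJ)/def2-SVP, M06-2X/6-31G(d)//B3LYP-D3(BJ)/def2-SVP raises the barrier, counted from the separated molecules, by 3.2 kcal/mol, both in electronic energy in the gas phase. Set against B3LYP-D3(BJ)/def2-SVP, M06-2X/6-311+G(d,p)//B3LYP-D3(BJ)/def2-SVP raises the barrier, counted from the separated molecules, by 5.0 kcal/mol, both in electronic energy in the gas phase. Set against B3LYP-D3(BJ)/def2-SVP, M06-2X/def2-TZVP//B3LYP-D3(BJ)/def2-SVP raises the barrier, counted from the separated molecules, by 6.6 kcal/mol, both in electronic energy in the gas phase.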